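How far does the barrier of this step differ when the structures stay the same and only the level of theory changes?

Let us begin with the drawing: `FC(F)[C:6]#[CH:3].C[B:2](Cl)[Cl:8]>>C[B:2](Cl)/[C:6](C(F)F)=[CH:3]\[Cl:8]`. On the alkyne, C6 carries the difluoromethyl group and C3 carries a hydrogen. B2 carries a methyl group and two chlorines, and one of those chlorines is Cl8. On the right-hand side, B2 is bonded to C6 and Cl8 is bonded to C3, while C6-C3 is drawn as a double bond where the left-hand side has a triple bond. C6-B2 forms, C3-Cl8 forms and B2-Cl8 breaks.

The step drawn here, read from left to right, is a haloboration of an alkyne, boron and the halogen adding to one side over four centres.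

Two questions are open. How high is the saddle point above the starting molecules, and what energy separates the two sides? And how far do those numbers differ from level to level?

The saddle point and the minima on both sides were optimised at B3LYP-D3(BJ)/def2-SVP, and each other level below is a single point on those structures. The setting, unless another is named: electronic energy, B3LYP-D3(BJ)/def2-SVP, the gas phase, with a barrier measured from the separated molecules. The calculation finds a barrier that comes to 14.9 kcal/mol in electronic energy above the separated molecules at B3LYP-D3(BJ)/def2-SVP in the gas phase. Between the two sides stands a -24.0 kcal/mol reaction energy in electronic energy between the separate, relaxed molecules of the two sides at B3LYP-D3(BJ)/def2-SVP in the gas phase.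

Let us exchange the basis set next and take B3LYP-D3(BJ)/6-31G(d). The step now has a barrier that comes to 14.3 kcal/mol in electronic energy above the separated molecules at B3LYP-D3(BJ)/6-31G(d)//B3LYP-D3(BJ)/def2-SVP in the gas phase. Its two sides show a -25.2 kcal/mol reaction energy in electronic energy between the separate, relaxed molecules of the two sides at B3LYP-D3(BJ)/6-31G(d)//B3LYP-D3(BJ)/def2-SVP in the gas phase. Set against B3LYP-D3(BJ)/def2-SVP, B3LYP-D3(BJ)/6-31G(d)//B3LYP-D3(BJ)/def2-SVP moves the barrier, counted from the separated molecules, by 0.6 kcal/mol: the two values count as about the same; both barriers are in electronic energy in the gas phase.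

Now take B3LYP/def2-SVP, which uses the basis set of the optimisation. Here the step has a barrier that comes to 22.1 kcal/mol in electronic energy above the separated molecules at B3LYP/def2-SVP//B3LYP-D3(BJ)/def2-SVP in the gas phase. Its two sides show a -18.0 kcal/mol reaction energy in electronic energy between the separate, relaxed molecules of the two sides at B3LYP/def2-SVP//B3LYP-D3(BJ)/def2-SVP in the gas phase. Set against B3LYP-D3(BJ)/def2-SVP, B3LYP/def2-SVP//B3LYP-D3(BJ)/def2-SVP raises the barrier, counted from the separated molecules, by 7.2 kcal/mol; both barriers are in electronic energy in the gas phase.

Its partner on the other basis set is B3LYP/6-31G(d). The same saddle point now carries a barrier that comes to 21.5 kcal/mol in electronic energy above the separated molecules at B3LYP/6-31G(d)//B3LYP-D3(BJ)/def2-SVP in the gas phase. For the two sides there is a -19.2 kcal/mol reaction energy in electronic energy between the separate, relaxed molecules of the two sides at B3LYP/6-31G(d)//B3LYP-D3(BJ)/def2-SVP in the gas phase. Set against B3LYP-D3(BJ)/def2-SVP, B3LYP/6-31G(d)//B3LYP-D3(BJ)/def2-SVP raises the barrier, counted from the separated molecules, by 6.6 kcal/mol; both barriers are in electronic energy in the gas phase.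

Two further levels remain, and M06-2X/6-31G(d) comes next. The step has a barrier that comes to 17.0 kcal/mol in electronic energy above the separated molecules at M06-2X/6-31G(d)//B3LYP-D3(BJ)/def2-SVP in the gas phase. Its two sides show a -23.6 kcal/mol reaction energy in electronic energy between the separate, relaxed molecules of the two sides at M06-2X/6-31G(d)//B3LYP-D3(BJ)/def2-SVP in the gas phase. Set against B3LYP-D3(BJ)/def2-SVP, M06-2X/6-31G(d)//B3LYP-D3(BJ)/def2-SVP raises the barrier, counted from the separated molecules, by 2.1 kcal/mol; both barriers are in electronic energy in the gas phase.

The remaining one is ωB97X-D/def2-SVP. On the same structures we find a barrier that comes to 17.2 kcal/mol in electronic energy above the separated molecules at ωB97X-D/def2-SVP//B3LYP-D3(BJ)/def2-SVP in the gas phase. The two sides come with a -23.8 kcal/mol reaction energy in electronic energy between the separate, relaxed molecules of the two sides at ωB97X-D/def2-SVP//B3LYP-D3(BJ)/def2-SVP in the gas phase. Set against B3LYP-D3(BJ)/def2-SVP, ωB97X-D/def2-SVP//B3LYP-D3(BJ)/def2-SVP raises the barrier, counted from the separated molecules, by 2.3 kcal/mol; both barriers are in electronic energy in the gas phase.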